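`CS[c:8]1o[cH:5][cH:3][cH:2]1.C/[CH:7]=[CH:4]/C=O>>CS[C@@:8]12O[C@@H:5]([CH:3]=[CH:2]1)[C@@H:7](C)[C@@H:4]2C=O`

`CC[c:8]1o[cH:5][cH:3][cH:2]1.C/[CH:7]=[CH:4]/C=O>>CC[C@@:8]12O[C@@H:5]([CH:3]=[CH:2]1)[C@@H:7](C)[C@@H:4]2C=O`

Read from left to right, both reactions drawn here are of one class: each is a Diels-Alder reaction.

The single change between the two structures is the group on C8 of the furan ring: a methylthio group, bonded through sulfur, in the methylthio member, and an ethyl group, bonded through its methylene carbon, in the ethyl member. In each furan the carbons run C8, C2, C3, C5, and the ring oxygen links C5 back to C8; C5 carries a hydrogen. This furan is the diene. The partner in both members is one molecule, crotonaldehyde, whose double bond C4-C7 has the formyl group on C4 and a methyl group on C7. In both reactions C8-C4 and C5-C7 form, and no bond breaks. C8-C2, C3-C5 and C4-C7 each drop to a single bond, and C2-C3 rises to a double bond. The varied group stands directly on C8, one of the two diene carbons that take a new bond. Each product is bicyclic: a six-membered carbon ring of C8, C2, C3, C5, C7 and C4, bridged between C8 and C5 by the furan oxygen. It has a double bond at C2-C3, the formyl group on C4 and the methyl group on C7, and C8 bears the varied group beside the oxygen, C2 and C4.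

Which barrier is the lower is said only for gaps over 1.0 kcal/mol; each structure is the one optimised at B3LYP-D3(BJ)/def2-SVP, whatever the level of its energy; the kind of energy and the medium stay the same throughout: electronic energy, in the gas phase; for either member a barrier is the height above the separated molecules. Each member's transition state is the exo one; the endo paths are not compared here.

The methylthio member's barrier stands at 13.0 kcal/mol and the ethyl member's at 15.5 kcal/mol at B3LYP-D3(BJ)/def2-SVP; the gap is 2.5 kcal/mol, and the lower barrier is the methylthio member's.

At ωB97M-V/def2-TZVP the barrier is 20.2 kcal/mol for the methylthio member and 20.2 kcal/mol for the ethyl member: the two are the same to the tenth, too close to call.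

Going from B3LYP-D3(BJ)/def2-SVP to ωB97M-V/def2-TZVP, the barrier of the methylthio member moves by +7.2 kcal/mol, that of the ethyl member by +4.7 kcal/mol; the gap between the two, counted as the ethyl member's barrier less the methylthio member's, changes from +2.5 kcal/mol to 0.0 kcal/mol, by 2.5 kcal/mol.

Over 3,504 counted pairs, made of 3,747 reactions of this class, a barrier's move has a median size of 6.8 kcal/mol, a gap's move one of 0.4 kcal/mol, and eight of ten gaps move by no more than 0.8 kcal/mol; among the 2,050 pairs with a called gap at B3LYP-D3(BJ)/def2-SVP the order is the same at ωB97M-V/def2-TZVP for 1,708, the other way round for 3 and too close to call for 339; the count takes in this pair too.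

When a further pair of the class is taken up, the gap at B3LYP-D3(BJ)/def2-SVP carries over to ωB97M-V/def2-TZVP as it is, within 0.8 kcal/mol in eight cases of ten; a barrier by itself moves by 6.8 kcal/mol in the median, at least twice as far as a gap (0.4 kcal/mol); none of these numbers says how accurate either level is.

This pair's gap moves by 2.5 kcal/mol, beyond the allowance of 0.8 kcal/mol; the pair's order, called at B3LYP-D3(BJ)/def2-SVP, comes too close to call at ωB97M-V/def2-TZVP.

How often such an estimate holds was counted on some computed cases of the class; for further cases it may hold less often.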